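`C[C:2]1=[CH:11][C@@:6]2(C3OCCO3)[N:5]=[N:8][C@@H:4]1[N:7]=[N:1]2`

C6 carries the cyclic acetal group and bears no hydrogen, while C4 carries one hydrogen. Next to C4 stands C2, which bears the methyl group; next to C6 stands C11, which bears one hydrogen. C2 and C11 are joined by a double bond and bridge C4 and C6. Two azo units form the other bridges between the same two carbons: N5 and N8 in one, N7 and N1 in the other. The reaction as drawn is `C[C:2]1=[CH:11][C@@:6]2(C3OCCO3)[N:5]=[N:8][C@@H:4]1[N:7]=[N:1]2>>C[c:2]1[cH:4][n:8][n:5][c:6](C2OCCO2)[cH:11]1.[N:1]#[N:7]`. The step drawn here, read from left to right, is a retro-Diels-Alder loss of dinitrogen from the bicyclic adduct of an azine and an alkyne. Two bonds break, C4-N7 and N1-C6. The unit of N7 and N1 leaves as `N#N`, and the ring through C2, C4, N8, N5, C6 and C11 remains as `Cc1cnnc(C2OCCO2)c1`.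

From these structures one would expect a powerful drive. The forecaster reasoned that the step would gain an aromatic ring and a nitrogen-nitrogen triple bond, so the step should run strongly downhill. It reasoned that so strong a drive should place the transition state early and keep the barrier down. The two bridgeheads were not expected to behave alike. The forecaster judged the bond at the quaternary C6 to be the weaker one, and it thought the acetal oxygens could stabilize developing charge or radical character at that carbon, a mistake as regards positive charge or a radical, since the saturated acetal carbon keeps their lone pairs out of conjugation with C6. On the forecaster's reasoning, N1-C6 should therefore lengthen ahead of C4-N7. The path was expected to run in one stage through a single transition state with no intermediate.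

The calculation can now be followed along the path. Unless something else is named, barriers are counted from the minimum at the reactant end of the path and given in electronic energy, in the gas phase, at B3LYP-D3(BJ)/def2-SVP. Throughout, by bond order is meant the Wiberg bond order in the IAO basis. The bonds to watch are C4-N7 and N1-C6. 2% into the stretch of the path in which the bonds change, the electronic energy at B3LYP-D3(BJ)/def2-SVP in the gas phase stands at 0.5 kcal/mol above the minimum at the reactant end of the path; C4-N7 is 1.57 Å long (bond order 0.86), N1-C6 is 1.58 Å long (0.84).

Where does the transition state lie? The transition state is reached at 15% of the stretch of the path in which the bonds change. The climb to that point comes to a barrier of 2.5 kcal/mol at ωB97M-V/def2-TZVP//B3LYP-D3(BJ)/def2-SVP in the gas phase, in electronic energy, above the minimum at the reactant end of the path. The same climb comes to a barrier of 1.5 kcal/mol at B3LYP-D3(BJ)/def2-SVP in the gas phase, in electronic energy, above the minimum at the reactant end of the path. The blind forecast of 12.0 kcal/mol for the barrier in electronic energy above the minimum at the reactant end of the path at B3LYP-D3(BJ)/def2-SVP in the gas phase came out 10.5 kcal/mol too high. Concerning position, the blind forecast that the transition state would be early holds: the two breaking bonds have made 24% of their change in bond order at the transition state, on average: by that measure (under 40% early, over 60% late) it is early; where it lies on the way, in per cent of the stretch, is another measure.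

Do C4-N7 and N1-C6 change one after the other? The blind forecast that N1-C6 would change before C4-N7 along the path does not hold: along the path C4-N7 and N1-C6 change together. As to the shape of the path, the forecast that the path would run in one stage holds: along the path the bonds change in one stage.

The same two bonds, C4-N7 and N1-C6, are worth a second look. 48% into the stretch of the path in which the bonds change, the electronic energy at B3LYP-D3(BJ)/def2-SVP in the gas phase stands at 12.6 kcal/mol below the minimum at the reactant end of the path; C4-N7 is 2.03 Å long (bond order 0.27), N1-C6 is 1.99 Å long (0.27). At 48% of that stretch the path is not yet at its end: the energy there lies 50.0 kcal/mol above the minimum at the product end of the path. The calculation gives a reaction energy of -62.6 kcal/mol at B3LYP-D3(BJ)/def2-SVP in the gas phase, in electronic energy, between the minima at the two ends of the path.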